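A: `C[CH:3]1[O:7][CH2:10][CH2:4]1>>C[CH:3]=[O:7].[CH2:10]=[CH2:4]` is the first reaction and `N[CH:11](/C=C/O)[OH:5]>>N[C:11](/C=C/O)=[O:5].[H][H]` is the second reaction.

B: How close do the barriers lie, at the two ends of the series from electronic energy to free energy, for the ring with the methyl group that falls into two molecules and for the carbon with the amino group that sheds a hydrogen molecule?

A: Start with the first reaction. Its reactant, `C[CH:3]1[O:7][CH2:10][CH2:4]1`, is an oxetane: a saturated ring of four atoms, three carbons and one oxygen. Walking round the ring, C3 is bonded to O7, O7 to C10, C10 to C4, and C4 back to C3. The oxygen therefore has two carbon neighbours, C3 and C10.

B: The methyl group on C3 is the one substituent on that ring.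

A: Yes. C3 carries the methyl group and one hydrogen, while C4 and C10 are plain methylene groups. The ring comes apart at two bonds that share no atom: C3-C4 breaks and C10-O7 breaks.

B: Then look at the two pairs left over, C3 with O7 and C10 with C4.

A: Each pair stays bonded. C3-O7 rises to a double bond, and C3 with its methyl group and O7 leave as acetaldehyde, `C[CH:3]=[O:7]`. C10-C4 rises to a double bond, and the two methylene carbons leave as ethylene, `[CH2:10]=[CH2:4]`. No new connection between atoms appears: every pair bonded at the end was bonded at the start. What is there at the end that was not there at the start is a carbonyl group and a carbon-carbon double bond, and the ring is gone.

B: Now the second reaction, and the carbon C11.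

A: Its reactant, `N[CH:11](/C=C/O)[OH:5]`, is an open chain. C11 is a saturated carbon with four neighbours: the amino group, the hydroxyl oxygen O5, the hydrogen H11 and a vinyl carbon. That vinyl carbon belongs to a carbon-carbon double bond, and the other end of the double bond carries a second hydroxyl group. An amino group and a hydroxyl group on one carbon make the molecule a hemiaminal.

B: O5 carries H5, and H11 stands on the neighbouring C11.

A: These two hydrogens leave. C11-H11 breaks, O5-H5 breaks, and H5-H11 forms, and the pair goes off as a hydrogen molecule, `[H][H]`. C11-O5 rises to a double bond, and the hemiaminal has become the amide `N[C:11](/C=C/O)=[O:5]`. C11 now has three neighbours: the amino nitrogen, O5 and the vinyl carbon.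

B: The amino group, the carbon-carbon double bond and the terminal hydroxyl group stay as drawn.

A: They do, on both sides of the arrow. New at the end are a carbonyl group and a hydrogen molecule.

B: Put the two carbonyl groups next to each other.

A: Both reactions make a carbonyl group out of a carbon-oxygen single bond that stays in place, and both end with two molecules. In each, two bonds break, and at the saddle point the reacting atoms form a ring of four atoms. The drawings part in much else. The reactant of the first reaction has five heavy atoms and that of the second has six. The first reaction starts from a ring, the second from an open chain. The first divides its heavy atoms between two products, while the second keeps all of them in one molecule and gives off two hydrogens.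

B: In the oxetane the changing bonds run between C3, C4, C10 and O7. In the hemiaminal they run between C11, O5, H11 and H5.

A: For the oxetane and the hemiaminal, one or more of the bonds that form or break in the second reaction end at a hydrogen atom, in the first reaction none does; both start from one molecule and end as more than one; the two are paired because their electronic barriers lie within 5.0 kcal/mol, their heavy atoms within three, they share no molecule and are not of one class.

B: The carbonyl carbon of the amide keeps its amino group.

A: Each barrier is counted from the minimum at the reactant end of the path; all stand at ωB97M-V/def2-TZVP on geometries from B3LYP-D3(BJ)/def2-SVP in the gas phase. A frequency calculation at B3LYP-D3(BJ)/def2-SVP gives the zero-point and thermal terms; the temperature is 298.15 K. The first reaction's barrier in kcal/mol: electronic energy 66.3; with zero-point energy 62.4; enthalpy 62.9; free energy (harmonic, 1 atm) 62.0; free energy (low modes after Grimme, 1 M) 61.9. For the second reaction, in kcal/mol: 67.0 in electronic energy, 60.6 with zero-point energy, 60.3 as an enthalpy, 61.2 as a free energy (harmonic, 1 atm), 61.0 as a free energy (low modes after Grimme, 1 M).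

B: The methyl group on C3 stays on that carbon all the way to acetaldehyde.

A: From 1 atm to 1 M neither free-energy barrier moves: in each reaction one species becomes one saddle point. What is left of the last step once the standard state is set aside, -0.1 in the first reaction and -0.2 kcal/mol in the second, is the low modes' treatment after Grimme. The two barriers lie within 1.0 kcal/mol of each other at both ends of the series, in electronic energy and in free energy (low modes after Grimme, 1 M). Zero-point energy changes the first reaction's barrier less the second's by +2.5, the step to enthalpy by +0.8, the step to free energy by -1.8 and the last step by +0.1 kcal/mol: +1.6 kcal/mol in all, from -0.7 kcal/mol in electronic energy to +0.9 kcal/mol in free energy (low modes after Grimme, 1 M); a plus raises the first reaction's barrier against the second's. The largest of the four parts is that of zero-point energy; that step leads in 81 of every 100 pairs of this kind (a hydrogen at the changing bonds in one reaction alone; both from one molecule to more than one) drawn as this one is, computed alike, in which one step leads at all; what zero-point energy gives, the step to free energy takes back in part. With zero-point energy the second reaction's barrier changes by -6.4 and the first reaction's by -3.9 kcal/mol: the lower step, by 2.5 kcal/mol, is the second reaction's.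

B: In the hemiaminal as drawn, C11-H11 is the bond from the carbon that bears the amino group to its one hydrogen.

A: Above 2,500 cm-1 the first reaction has eight modes in the reactant and eight at the saddle point, the second seven and five; in both the first count equals the number of bonds to hydrogen atoms; the second reaction has two such modes fewer at its saddle point and two bonds to hydrogen that break, C11-H11 and O5-H5; the first reaction has none fewer and none that breaks.

B: Every hydrogen of the oxetane keeps its carbon on the way to acetaldehyde and ethylene.

A: Across the oxetane and the hemiaminal, the modes above 2,500 cm-1 move the first reaction's barrier by +0.6 and the second's by -9.3 kcal/mol: the second reaction's part is the lower by 9.9 kcal/mol; all other modes together move the first's by -4.5 and the second's by +2.9 kcal/mol.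

B: In the hemiaminal drawing, H11 sits on C11 and H5 on O5, and C11 and O5 are directly bonded.

A: With the oxetane and the hemiaminal in view, the zero-point step is the lower where a hydrogen is among the atoms whose bonds form or break, as in 82 of 100 pairs of this kind; here every pair of the kind is counted, whichever step leads, and only the two zero-point steps are compared. The modes above 2,500 cm-1 are the stretches of the bonds to hydrogen; in the second reaction the two bonds to hydrogen that break have no such stretch at the saddle point, and these stretches' zero-point energy comes off the barrier; of the 9.9 kcal/mol that the modes above 2,500 cm-1 put between the two zero-point steps, all other modes together take back 7.4 kcal/mol.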